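`COC(=O)[C:6]1=[C:10](c2ccccc2F)[N:1](C)[C:8](=[O:4])[C:9]1=[O:7]>>COC(=O)[C:6](/[C:10](c1ccccc1F)=[N:1]/C)=[C:9]=[O:7].[C-:8]#[O+:4]`

`COC(=O)[C:6]1=[C:10](F)[N:1](C)[C:8](=[O:4])[C:9]1=[O:7]>>COC(=O)[C:6](/[C:10](F)=[N:1]/C)=[C:9]=[O:7].[C-:8]#[O+:4]`

One class holds both reactions shown: taken from left to right as drawn, either one is a loss of carbon monoxide from a pyrrole-2,3-dione to an imidoylketene.

A single group separates the two structures: the 2-fluorophenyl member has a 2-fluorophenyl group on C10 where the fluoro member has a fluorine atom. The left-hand side of each reaction is one molecule, a five-membered ring made of N1, C8, C9, C6 and C10, with O4 doubly bonded to C8, O7 doubly bonded to C9, a methyl group on N1 and an ester group on C6. The right-hand side of each is two molecules: carbon monoxide, made of C8 and O4, and an open-chain imidoylketene, in which C6 links C9 to C10. Two bonds of the ring are gone on the right, N1-C8 and C8-C9, and the ring is gone with them. No pair of atoms is bonded on the right that is unbonded on the left; the new bonds stand between atoms already joined. N1-C10 and C6-C9, single on the left, are double bonds on the right. C8-O4, double on the left, is a triple bond on the right. C6-C10, double on the left, is a single bond on the right. The changed group stands on C10 on both sides, directly on an atom whose bonds change: C10 is the atom that N1-C10 and C6-C10 share. In the 2-fluorophenyl member, C10 holds a ring carbon and the fluorine stands three bonds from C10; in the fluoro member, the fluorine stands on C10 itself.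

In the solvent model no structure is relaxed again: reactants and products stand as optimised in the gas phase; both reaction energies are defined alike: the difference between the separate, relaxed molecules of the two sides, with the left-hand side subtracted; the level B3LYP-D3(BJ)/def2-SVP and electronic energy are common to the four reaction energies; a difference of 1.0 kcal/mol or less is too close to call; above that, the lower reaction energy is the more negative or less positive one. The 2-fluorophenyl member's reaction energy in the gas phase amounts to 39.1 kcal/mol, the fluoro member's to 31.3 kcal/mol; the difference comes to 7.8 kcal/mol, and the lower value belongs to the fluoro member. The reaction energies in a conductor-like polarizable continuum model of toluene are 42.2 kcal/mol (the 2-fluorophenyl member) and 34.3 kcal/mol (the fluoro member); the two differ by 7.9 kcal/mol, with the fluoro member the lower. Run the fluoro member's reaction forwards and the 2-fluorophenyl member's backwards, on paper: the energy of that exchange is the fluoro member's reaction energy less the 2-fluorophenyl member's. Between the gas phase and the conductor-like model of toluene the shifts in reaction energy are +3.1 kcal/mol for the 2-fluorophenyl member, +3.0 kcal/mol for the fluoro member; the difference reads -7.8 kcal/mol in the gas phase and -7.9 kcal/mol in the conductor-like model of toluene and so changes by 0.1 kcal/mol. In this class, where 202 pairs of 139 reactions are counted, the median sizes are 2.3 kcal/mol for the shift of a reaction energy and 0.4 kcal/mol for the change of a difference; in eight pairs out of ten the change stays at 0.8 kcal/mol or less; a lower member is named in the gas phase in 150 pairs; in the conductor-like model of toluene that member stays lower in 139, gives way in none, and the call is too close in 11; this pair is part of that count. For a pair of the class that was not counted, take the difference as it stands in the gas phase and use that value in the conductor-like model of toluene: eight pairs out of ten stay within 0.8 kcal/mol; the ranking is kept in 139 of 150 ranked pairs; single reaction energies are shifted at least twice as much, 2.3 kcal/mol against 0.4 kcal/mol in the median; the accuracy of the continuum model is not what these counts test. The rule, applied to this pair, misses by 0.1 kcal/mol, within the 0.8 kcal/mol allowed; the fluoro member stays the lower member, in the gas phase and in the conductor-like model of toluene.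

How often such an estimate holds was counted on some computed cases of the class; for further cases it may hold less often.

On the same geometries the more reliable ωB97M-V/def2-TZVP gives gas-phase reaction energies of +28.4 kcal/mol for the 2-fluorophenyl member and +21.6 kcal/mol for the fluoro member.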